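`C[C:8](=[O:2])[O:5][C@H:1](C(F)(F)F)[CH2:3][N+](=O)[O-]`

The two reactants differ in one group. C1 carries a trifluoromethyl group in `C[C:8](=[O:2])[O:5][C@@H:1]([CH2:3][N+](=O)[O-])C(F)(F)F` and a tert-butyl group in `C[C:8](=[O:2])[O:5][C@H:1]([CH2:3][N+](=O)[O-])C(C)(C)C`; the acetate oxygen O5 on C1 and the nitro group on C3 are common to both. Written with labels on the reacting atoms, the trifluoromethyl reaction is `C[C:8](=[O:2])[O:5][C@H:1](C(F)(F)F)[CH2:3][N+](=O)[O-]>>C[C:8]([OH:2])=[O:5].O=[N+]([O-])/[CH:3]=[CH:1]/C(F)(F)F`, and the tert-butyl reaction is `CC(C)(C)[C@H:1]([O:5][C:8](C)=[O:2])[CH2:3][N+](=O)[O-]>>C[C:8]([OH:2])=[O:5].CC(C)(C)/[CH:1]=[CH:3]/[N+](=O)[O-]`.

Read from the drawing, H3 leaves C3 for O2, C1-O5 breaks, C3-C1 rises to a double bond, O5-C8 rises to a double bond and C8-O2 drops to a single bond. The reacting atoms form a ring of six atoms at the transition state. The varied group stands directly on C1, an atom that gives up its bond to O5, and one bond away from C3, the atom that gives up H3. What does exchanging this group do to the barrier? How far has each bond come at the transition state of each member? Where does each step end?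

The barrier comes first. The setting, unless another is named: electronic energy, ωB97M-V/def2-TZVP//B3LYP-D3(BJ)/def2-SVP, the gas phase, with a barrier measured from the reactant at its lowest located minimum. In the calculation, from the trifluoromethyl member to the tert-butyl member the barrier in electronic energy above the reactant at its lowest located minimum at ωB97M-V/def2-TZVP//B3LYP-D3(BJ)/def2-SVP in the gas phase goes down by 3.4 kcal/mol, from 43.6 kcal/mol to 40.2 kcal/mol.

Now the transition states. For the bonds and atoms, the charges are IAO charges and the bond orders are of Wiberg's kind, in the IAO basis, at B3LYP-D3(BJ)/def2-SVP. The varied group stands on C1. The bond to open with is C1-O5. How far has it gone in each member, and what of the migrating hydrogen and the carbon that gives it up? The two members are about the same in the share of its change in bond order that C1-O5 has made, the charge on H3 and the charge on C3, all at the transition state.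

The two ends of C1-O5 remain to be looked at. At the carbon end, the charge on C1 at the transition state of the tert-butyl member, 0.09 e, is more positive than that at the transition state of the trifluoromethyl member, 0.02 e. At the oxygen end, the charge on O5 at the transition state of the tert-butyl member, -0.38 e, is more negative than that at the transition state of the trifluoromethyl member, -0.35 e.

Then the hydrogen. H3 is handed from C3 to O2 in this step, and each of the two bonds has its own change to report. How far has H3-C3 gone? The share of its change in bond order that H3-C3 has made at the transition state of the trifluoromethyl member, 75%, is larger than that at the transition state of the tert-butyl member, 68%. And the new bond on the other side, H3-O2? The share of its change in bond order that H3-O2 has made at the transition state of the trifluoromethyl member, 73%, is larger than that at the transition state of the tert-butyl member, 64%.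

How do the bonds stand against one another within each member? Start with the trifluoromethyl member. H3-C3 and H3-O2 are about equally far along at the transition state of the trifluoromethyl member. H3-C3 is further along than C1-O5 at the transition state of the trifluoromethyl member, and at the transition state of the trifluoromethyl member, C1-O5 is less advanced than H3-O2.

The tert-butyl member gets the same questions. At the transition state of the tert-butyl member, H3-C3 and H3-O2 are about equally far along. H3-C3 is further along than C1-O5 at the transition state of the tert-butyl member, and H3-O2 is further along than C1-O5 at the transition state of the tert-butyl member.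

Where does each step end? On the product side stand the acid `CC(=O)O` and an alkene carrying the nitro group, `O=[N+]([O-])/C=C/C(F)(F)F` in the trifluoromethyl member and `CC(C)(C)/C=C/[N+](=O)[O-]` in the tert-butyl member. Between the two ends of the step, the reaction energy in electronic energy between the separate, relaxed molecules of the two sides at ωB97M-V/def2-TZVP//B3LYP-D3(BJ)/def2-SVP in the gas phase for the tert-butyl member, 16.6 kcal/mol, is lower than that for the trifluoromethyl member, 20.2 kcal/mol.

The two barriers can be read once more from the energies of the geometry optimisation itself: the barrier in electronic energy above the reactant at its lowest located minimum at B3LYP-D3(BJ)/def2-SVP in the gas phase for the tert-butyl member, 36.7 kcal/mol, is lower than that for the trifluoromethyl member, 40.1 kcal/mol.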